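`CC(=O)/[CH:1]=[N+:2](\C)[CH2-:5].O=C[CH:3]=[CH2:8]`

Bonds to make: C1-C8 and C5-C3; no bond to break outright, in the reaction as drawn: `CC(=O)/[CH:1]=[N+:2](\C)[CH2-:5].O=C[CH:3]=[CH2:8]>>CC(=O)[C@H:1]1[N:2](C)[CH2:5][C@@H:3](C=O)[CH2:8]1`. The step drawn here, read from left to right, is a 1,3-dipolar cycloaddition of an azomethine ylide to an alkene. Left side, the ylide: C1 carries one hydrogen and an acetyl group and is double-bonded to N2; N2 carries a methyl group and a formal positive charge; C5, bonded to N2, is a methylene end with a formal negative charge. Left side, the other molecule, acrolein: C3 carries one hydrogen and the formyl group and is double-bonded to C8, its methylene end. Right side: one neutral molecule, a pyrrolidine, whose five-membered ring runs C1, N2, C5, C3, C8 and back to C1. C1-C8 is a new bond from the acetyl-bearing carbon of the ylide to the methylene end of acrolein. C5-C3 is a new bond from the methylene end of the ylide to the formyl-bearing carbon. C8-C3 drops to a single bond. The carbon-nitrogen double bond of the ylide is a single bond on the right, and the nitrogen is a neutral amine nitrogen there. C1 and C3 are stereocentres in the product as drawn. The transition state has the endo shape, with formyl as the reference group. The geometries come from B3LYP-D3(BJ)/def2-SVP and stay the same at both levels; each reaction energy is taken between the separate, relaxed molecules of the two sides; all energies are electronic energies in the gas phase. For this step the calculation gives a reaction energy of -53.3 kcal/mol at B3LYP-D3(BJ)/def2-SVP and of -60.7 kcal/mol at ωB97M-V/def2-TZVP; that is a shift of -7.4 kcal/mol. In this class, with 449 steps counted, shifts run from -8.5 kcal/mol to -5.0 kcal/mol in eight cases of ten, with a median of -6.9 kcal/mol; this step is among those counted and lies inside that span. With a further step of this class in hand, the reaction energy at ωB97M-V/def2-TZVP is estimated as the one at B3LYP-D3(BJ)/def2-SVP less 6.9 kcal/mol, with a margin of 1.9 kcal/mol (how far that span reaches from its median); the margin tells how well the one level can stand in for the other in this class, not how accurate either is. For this step the rule yields -53.3 kcal/mol less 6.9 kcal/mol, that is -60.2 kcal/mol; at ωB97M-V/def2-TZVP the calculation gives -60.7 kcal/mol, 0.5 kcal/mol away, inside the margin.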